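Start with what sits where in `COC/[CH:8]=[S+:5]/[O-:4].FC(F)(F)[C:2]#[CH:9]>>COC[C@H:8]1[S:5][O:4][CH:9]=[C:2]1C(F)(F)F`. C8 carries a hydrogen and a methoxymethyl group and is double-bonded to S5. S5 has the formal positive charge and O4, bonded to it, the formal negative one. On the alkyne, C2 carries the trifluoromethyl group and C9 a hydrogen.

As drawn, from left to right, this step is a 1,3-dipolar cycloaddition of a sulfine (a thiocarbonyl oxide) to an alkyne.

Reading across the arrow, C8-C2 forms and O4-C9 forms, closing a ring of five atoms: C8, S5, O4, C9, C2. C8-S5 drops to a single bond, and C2-C9 is drawn triple on the left and double on the right. In the product C8 is a stereocentre still carrying the methoxymethyl group, and C2 keeps the trifluoromethyl group.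

The forecaster reasoned that the trifluoromethyl group would make the alkyne an electron-poor partner. It thought that C8 would be the nucleophilic end (probably a mistake, as in a sulfine that end is usually the oxygen) and would attack C2. The forecaster judged that O4 would bond poorly to carbon, and that the carbon-oxygen bond would form late. The forecaster concluded that this would push the barrier up.

For the reaction energy, the forecaster argued that the alkyne pi bond and the formal carbon-sulfur double bond would be traded for two new sigma bonds. A high-energy alkyne pi system should make the step clearly downhill. The forecaster assumed that the weak oxygen-sulfur bond left in the ring would hold that back, and that the stability of the sulfine and the modest conjugation of the product would do the same.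

So how high is the saddle point? Unless something else is named, an energy here is an electronic energy at ωB97M-V/def2-TZVP on geometries from B3LYP-D3(BJ)/def2-SVP in the gas phase, and a barrier is counted from the separated molecules. The calculation arrives at a barrier in electronic energy above the separated molecules at ωB97M-V/def2-TZVP//B3LYP-D3(BJ)/def2-SVP in the gas phase that comes to 15.9 kcal/mol. For the climb itself, the blind forecast of 17.0 kcal/mol for the barrier in electronic energy above the separated molecules at ωB97M-V/def2-TZVP//B3LYP-D3(BJ)/def2-SVP in the gas phase was 1.1 kcal/mol too high, which counts as a hit.

Same structures, other levels next. Keeping the structures of the saddle point and of the minima on both sides as B3LYP-D3(BJ)/def2-SVP gave them, the barrier in electronic energy above the separated molecules in the gas phase is 4.1 kcal/mol at B3LYP-D3(BJ)/def2-SVP, 16.0 kcal/mol at M06-2X/def2-TZVP, 12.6 kcal/mol at ωB97X-D/6-311+G(d,p), 8.8 kcal/mol at ωB97X-D/def2-SVP and 15.9 kcal/mol at ωB97M-V/def2-TZVP. Now each move away from the level that made the geometries. Going from B3LYP-D3(BJ)/def2-SVP to ωB97X-D/def2-SVP//B3LYP-D3(BJ)/def2-SVP, in electronic energy in the gas phase, raises the barrier, counted from the separated molecules, by 4.7 kcal/mol. A second comparison has the same starting point: going from B3LYP-D3(BJ)/def2-SVP to ωB97X-D/6-311+G(d,p)//B3LYP-D3(BJ)/def2-SVP, in electronic energy in the gas phase, raises the barrier, counted from the separated molecules, by 8.5 kcal/mol. And the third: going from B3LYP-D3(BJ)/def2-SVP to M06-2X/def2-TZVP//B3LYP-D3(BJ)/def2-SVP, in electronic energy in the gas phase, raises the barrier, counted from the separated molecules, by 11.9 kcal/mol.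

Last, the continuum media, each in two models. Going from the gas phase to the SMD (solvation model based on density) continuum model of toluene at B3LYP-D3(BJ)/def2-SVP, in electronic energy, raises the barrier, counted from the separated molecules, by 1.3 kcal/mol; going from the gas phase to a conductor-like polarizable continuum model of toluene at B3LYP-D3(BJ)/def2-SVP, in electronic energy, raises the barrier, counted from the separated molecules, by 1.9 kcal/mol. Going from the gas phase to the SMD (solvation model based on density) continuum model of acetonitrile at B3LYP-D3(BJ)/def2-SVP, in electronic energy, raises the barrier, counted from the separated molecules, by 2.3 kcal/mol; going from the gas phase to a conductor-like polarizable continuum model of acetonitrile at B3LYP-D3(BJ)/def2-SVP, in electronic energy, raises the barrier, counted from the separated molecules, by 3.5 kcal/mol.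

Now where the step leads. The path has a -53.4 kcal/mol reaction energy in electronic energy between the minima at the two ends of the path at ωB97M-V/def2-TZVP//B3LYP-D3(BJ)/def2-SVP in the gas phase. The same path also has a -63.8 kcal/mol reaction energy in electronic energy between the minima at the two ends of the path at B3LYP-D3(BJ)/def2-SVP in the gas phase. The step comes with a -61.2 kcal/mol reaction energy in electronic energy between the separate, relaxed molecules of the two sides at ωB97M-V/def2-TZVP//B3LYP-D3(BJ)/def2-SVP in the gas phase. The blind forecast of -38.0 kcal/mol for the reaction energy in electronic energy between the separate, relaxed molecules of the two sides at ωB97M-V/def2-TZVP//B3LYP-D3(BJ)/def2-SVP in the gas phase was 23.2 kcal/mol too high.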